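`[CH2:5]=[N+:4]=[N-:7].C/[CH:2]=[N:8]/c1ccc(Cl)cc1`

The ring to watch has five atoms at the saddle point, C5, N4, N7, N8 and C2, and they come from the two molecules in `[CH2:5]=[N+:4]=[N-:7].C/[CH:2]=[N:8]/c1ccc(Cl)cc1>>C[C@H:2]1[CH2:5][N:4]=[N:7][N:8]1c1ccc(Cl)cc1`.

As drawn, from left to right, this step is a 1,3-dipolar cycloaddition of a diazo compound to an imine.

The diazo compound brings C5, which carries two hydrogens, then N4 with the formal plus charge and N7 with the formal minus charge. The imine brings C2, which carries a methyl group, and N8, which carries the chlorophenyl ring. Reading the drawing around the ring, C5-C2 forms and N7-N8 forms, so the two molecules end up joined at both ends. On the product side, C5-N4 drops to a single bond and C2-N8 drops to a single bond.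

The saddle point and the minima on both sides were optimised at B3LYP-D3(BJ)/def2-SVP, and every other level here is a single point on those geometries. Anyone planning this step has three questions. How high is the barrier? How much energy separates the two sides? And how far do those numbers differ from level to level? A barrier on a planning page is always a barrier at some named level, and the name belongs beside the number.

To begin with the convention, unless something else is named, an energy here is an electronic energy at B3LYP-D3(BJ)/def2-SVP in the gas phase, and a barrier is counted from the separated molecules. The calculation gives a 13.6 kcal/mol barrier in electronic energy above the separated molecules at B3LYP-D3(BJ)/def2-SVP in the gas phase. Across the whole step, it arrives at a reaction energy of -26.6 kcal/mol in electronic energy between the separate, relaxed molecules of the two sides at B3LYP-D3(BJ)/def2-SVP in the gas phase.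

The next single point keeps the functional and swaps the basis set. For the pass between the two sides, it returns an 11.5 kcal/mol barrier in electronic energy above the separated molecules at B3LYP-D3(BJ)/6-31G(d)//B3LYP-D3(BJ)/def2-SVP in the gas phase. The two ends of the step stand apart by a reaction energy of -28.3 kcal/mol in electronic energy between the separate, relaxed molecules of the two sides at B3LYP-D3(BJ)/6-31G(d)//B3LYP-D3(BJ)/def2-SVP in the gas phase. Going from B3LYP-D3(BJ)/def2-SVP to B3LYP-D3(BJ)/6-31G(d)//B3LYP-D3(BJ)/def2-SVP, in electronic energy in the gas phase, lowers the barrier, counted from the separated molecules, by 2.1 kcal/mol.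

Now hold that basis set and swap the functional. This single point comes out at a 13.8 kcal/mol barrier in electronic energy above the separated molecules at M06-2X/6-31G(d)//B3LYP-D3(BJ)/def2-SVP in the gas phase. For the two ends, it yields a reaction energy of -32.2 kcal/mol in electronic energy between the separate, relaxed molecules of the two sides at M06-2X/6-31G(d)//B3LYP-D3(BJ)/def2-SVP in the gas phase. Going from B3LYP-D3(BJ)/def2-SVP to M06-2X/6-31G(d)//B3LYP-D3(BJ)/def2-SVP, in electronic energy in the gas phase, moves the barrier, counted from the separated molecules, by 0.2 kcal/mol, which counts as about the same.

Two levels remain, and they share a basis set of their own, each with its own functional. The first of them brings a 16.8 kcal/mol barrier in electronic energy above the separated molecules at ωB97M-V/def2-TZVP//B3LYP-D3(BJ)/def2-SVP in the gas phase. Its figure for the whole step is a reaction energy of -27.8 kcal/mol in electronic energy between the separate, relaxed molecules of the two sides at ωB97M-V/def2-TZVP//B3LYP-D3(BJ)/def2-SVP in the gas phase. Going from B3LYP-D3(BJ)/def2-SVP to ωB97M-V/def2-TZVP//B3LYP-D3(BJ)/def2-SVP, in electronic energy in the gas phase, raises the barrier, counted from the separated molecules, by 3.2 kcal/mol.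

The last single point brings an 18.3 kcal/mol barrier in electronic energy above the separated molecules at ωB97X-D/def2-TZVP//B3LYP-D3(BJ)/def2-SVP in the gas phase. Its figure for the whole step is a reaction energy of -27.1 kcal/mol in electronic energy between the separate, relaxed molecules of the two sides at ωB97X-D/def2-TZVP//B3LYP-D3(BJ)/def2-SVP in the gas phase. Going from B3LYP-D3(BJ)/def2-SVP to ωB97X-D/def2-TZVP//B3LYP-D3(BJ)/def2-SVP, in electronic energy in the gas phase, raises the barrier, counted from the separated molecules, by 4.7 kcal/mol.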